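Faced with `CC(C)(C)OC(=O)[c:11]1[n:8][n:3][cH:4][n:2][n:7]1.[CH:9]#[CH:5]>>CC(C)(C)OC(=O)[C@@:11]12[N:8]=[N:3][C@@H:4]([N:2]=[N:7]1)[CH:5]=[CH:9]2`, the forecaster reasoned that the four ring nitrogens and the ester group on C11 should leave the six-membered ring poor in electrons. The step drawn here, read from left to right, is a Diels-Alder reaction of an azine with an alkyne. Partner A is `CC(C)(C)OC(=O)[c:11]1[n:8][n:3][cH:4][n:2][n:7]1`, which bears N2, N3, C4, N7, N8 and C11, and partner B is `[CH:9]#[CH:5]`, which bears C5 and C9. As drawn, C11-C9 and C4-C5 form, N8-N3 and N7-N2 rise to double bonds, and C11-N8, C11-N7, N3-C4 and N2-C4 drop to single bonds. C9-C5 is drawn triple on the left and double on the right.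

The forecaster reasoned that the main orbital interaction would run from the filled orbital of partner B into the empty orbital of partner A. Partner B should be a weak partner with no donating group, and the ester group should make the climb easier than for the bare ring. The forecaster judged that the two forming bonds would differ at the transition state. It reasoned that the ester group on C11 would stand in the way of the approaching C9. It argued that the same group would polarise the ring and make C4 the more electrophilic terminus. The forecaster expected C4-C5 to be the shorter of the two and C11-C9 to be the longer. Both forming bonds should still be far from single-bond length, the ring should have changed only a little, and partner B should be only slightly bent. Two new sigma bonds should make the step strongly exothermic, and that would place the transition state early, near the reactants.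

Along the path the bonds change in one stage. Now the energy of the step. Unless something else is named, barriers are counted from the complex of the two partners and given in electronic energy, in the gas phase, at ωB97X-D/def2-SVP//B3LYP-D3(BJ)/def2-SVP. The calculation gives a 20.0 kcal/mol barrier at ωB97X-D/def2-SVP//B3LYP-D3(BJ)/def2-SVP in the gas phase, in electronic energy, above the complex of the two partners. The blind forecast of 20.5 kcal/mol for the barrier in electronic energy above the complex of the two partners at ωB97X-D/def2-SVP//B3LYP-D3(BJ)/def2-SVP in the gas phase lies 0.5 kcal/mol over the calculated value and counts as a hit. Beyond the saddle point lies a -42.2 kcal/mol reaction energy at ωB97X-D/def2-SVP//B3LYP-D3(BJ)/def2-SVP in the gas phase, in electronic energy, between the minima at the two ends of the path.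

The geometry comes next. The path closes with a C11-C9 distance of 1.48 Å at the product end of the path and a C4-C5 distance of 1.49 Å. The optimised saddle point has a C11-C9 distance of 2.19 Å at the transition state; the forecast of 2.35 Å for C11-C9 is 0.16 Å longer than the calculated value. The second new bond stands at a C4-C5 distance of 2.17 Å. The forecast of 2.15 Å for C4-C5 is 0.02 Å shorter than the calculated value and counts as a hit. Side by side, C11-C9 at the transition state, 2.19 Å, and C4-C5, 2.17 Å, are about the same.

Charges are IAO charges and bond orders are Wiberg bond orders in the IAO basis, at B3LYP-D3(BJ)/def2-SVP. The forming bonds carry C11-C9 with a bond order of 0.31 at the transition state and C4-C5 with a bond order of 0.33. Inside the ring the saddle point has C11-N7 with a bond order of 1.25, C11-N8 with a bond order of 1.25 and N2-C4 with a bond order of 1.26. The two nitrogen links show N7-N2 with a bond order of 1.59 and N8-N3 with a bond order of 1.59, and partner B has C9-C5 with a bond order of 2.56. Between the partners, partner A has taken up 0.10 e of charge at the transition state, and partner B has given up 0.10 e of charge at the transition state.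

How far has each new bond come? C11-C9 has made 29% of its change in bond order at the transition state, and C4-C5 has made 31% of its change in bond order. At the transition state, C4-C5 and C11-C9 are about equally far along, and the structure has a synchronicity of 0.97 at the transition state. On average the two forming bonds stand at 30% of their change in bond order at the transition state. The blind forecast that the transition state would be early holds: the saddle point is early.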